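`C=[C:3]1[O:4][C:9](=O)[C@:5]1(C)C(=O)C(F)(F)F`

Let us put the drawing on the board and read it slowly. We have a four-membered ring made of C3, O4, C9 and C5. C3 carries an exocyclic double bond to a methylene end, and it is bonded to the ring oxygen O4. C9 is the carbonyl carbon of the lactone, bonded to O4 and to C5. C5 carries a methyl group and a trifluoroacetyl group, and it is bonded to both C3 and C9. Here is the step as drawn: `C=[C:3]1[O:4][C:9](=O)[C@:5]1(C)C(=O)C(F)(F)F>>C=[C:3]=[C:5](C)C(=O)C(F)(F)F.O=[C:9]=[O:4]`. The step drawn here, read from left to right, is a loss of carbon dioxide from a 4-alkylidene beta-lactone to an allene. We can read the changes straight off the two sides. C5-C9 breaks and O4-C3 breaks, so the ring is gone. C5-C3 rises to a double bond, and C9-O4 rises to a double bond.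

Which of the two ring bonds should yield first? The forecaster reasoned that C5 would take on negative character as C5-C9 stretched, and that the trifluoroacetyl carbonyl would stabilize it. The forecaster reasoned that stretching O4-C3 would leave cationic character on C3, with nothing to stabilize it. The forecaster expected C5-C9 to change before O4-C3. It expected a single passage through one transition state, with no intermediate. The forecaster reasoned that opening the four-membered ring should bring the barrier down, and that the trifluoroacetyl group should bring it down further. The forecaster pictured the transition state as central.

Now we walk the path. Unless something else is named, an energy here is an electronic energy at B3LYP-D3(BJ)/def2-SVP in the gas phase, and a barrier is counted from the minimum at the reactant end of the path. Bond orders are Wiberg bond orders in the IAO basis. On the climb we keep our eyes on C5-C9 and O4-C3. At 23% of the stretch of the path in which the bonds change the electronic energy at B3LYP-D3(BJ)/def2-SVP in the gas phase is 18.6 kcal/mol above the minimum at the reactant end of the path, with C5-C9 at 1.74 Å (bond order 0.72), O4-C3 at 1.65 Å (0.78).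

Where does the transition state lie? The transition state lies at 60% of the stretch of the path in which the bonds change. The blind forecast that the transition state would be central does not hold: judged by how far the bond changes have come at the transition state, 63% on average (under 40% early, over 60% late), the transition state is late; the per cent of the stretch says where it lies on the way, which is another measure.

How many stages does the path run in? The blind forecast that the path would run in one stage holds: the path runs in one stage.

Do C5-C9 and O4-C3 change together or one after the other? C5-C9 reaches half of its change at 53% of the stretch of the path in which the bonds change, and O4-C3 reaches half of its change at 50% of that stretch. The blind forecast that C5-C9 would change before O4-C3 along the path stays open: the calculation does not settle it.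

How high is the pass? The calculation gives a barrier of 44.5 kcal/mol in electronic energy above the minimum at the reactant end of the path at ωB97M-V/def2-TZVP//B3LYP-D3(BJ)/def2-SVP in the gas phase. Beside it stands a barrier of 40.6 kcal/mol in electronic energy above the minimum at the reactant end of the path at B3LYP-D3(BJ)/def2-SVP in the gas phase. The blind forecast of 33.0 kcal/mol for the barrier in electronic energy above the minimum at the reactant end of the path at B3LYP-D3(BJ)/def2-SVP in the gas phase came out 7.6 kcal/mol too low.

Beyond the transition state we return to C5-C9 and O4-C3. At 76% of the stretch of the path in which the bonds change the electronic energy at B3LYP-D3(BJ)/def2-SVP in the gas phase is 34.2 kcal/mol above the minimum at the reactant end of the path, with C5-C9 at 2.13 Å (bond order 0.16), O4-C3 at 2.03 Å (0.13). The point at 76% of that stretch is not the path's end: its energy stands 46.9 kcal/mol above the minimum at the product end of the path. For the whole step we have a -12.7 kcal/mol reaction energy in electronic energy between the minima at the two ends of the path at B3LYP-D3(BJ)/def2-SVP in the gas phase.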